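The bonds to be made in `CC[C:6]#[N+:7][CH2-:3].C[C:8]#[C:1]c1ccc(F)cc1>>CC[C:6]1=[N:7][CH2:3][C:8](C)=[C:1]1c1ccc(F)cc1` are C6-C1 and C3-C8. The step drawn here, read from left to right, is a 1,3-dipolar cycloaddition of a nitrile ylide to an alkyne. In the nitrile ylide `[CH2-:3][N+:7]#[C:6]CC`, the three atoms C6, N7 and C3 form the reacting chain. C6 carries an ethyl group and a triple bond to N7. N7 bears the formal positive charge and is also bonded to C3, a methylene end that bears the formal negative charge. In the alkyne `C[C:8]#[C:1]c1ccc(F)cc1`, a triple bond links C1 and C8, with a para-fluorophenyl group on C1 and a methyl group on C8. The product `CC[C:6]1=[N:7][CH2:3][C:8](C)=[C:1]1c1ccc(F)cc1` is an uncharged molecule built on a ring of five atoms, one nitrogen and four carbons, in the sequence C6, N7, C3, C8, C1. The new bond C6-C1 joins the ethyl-bearing carbon of the ylide to the aryl-bearing carbon of the alkyne. The new bond C3-C8 joins the methylene end to the methyl-bearing carbon. The drawing shows no bond lost outright between any two labelled atoms. C1-C8 is drawn as a triple bond in the alkyne and as a double bond in the product, and the link between C6 and N7 likewise passes from triple to double in the drawing. The formal charges on N7 and C3 are absent from the product. C6, C1 and C8 each have two neighbours other than hydrogen on the left of the arrow and three on the right. All energies are electronic energies in the gas phase; one set of geometries, optimised at B3LYP-D3(BJ)/def2-SVP, serves both levels; each reaction energy is taken between the separate, relaxed molecules of the two sides. At B3LYP-D3(BJ)/def2-SVP this step's reaction energy is -89.9 kcal/mol; at B3LYP-D3(BJ)/def2-TZVP it is -84.4 kcal/mol: the reaction energy shifts by +5.5 kcal/mol. In this class, with 296 steps counted, shifts run from +5.1 kcal/mol to +6.4 kcal/mol in eight cases of ten, with a median of +5.6 kcal/mol; this step, one of those counted, lies inside that span. With a further step of this class in hand, add 5.6 kcal/mol to its reaction energy at B3LYP-D3(BJ)/def2-SVP to estimate the one at B3LYP-D3(BJ)/def2-TZVP, usually to within 0.8 kcal/mol (how far the span above reaches from its median); what the margin covers is the shift's spread among the counted steps, not the error of either level. On this step: -89.9 kcal/mol plus 5.6 kcal/mol gives -84.3 kcal/mol, against -84.4 kcal/mol at B3LYP-D3(BJ)/def2-TZVP; 0.1 kcal/mol apart, inside the margin.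

How often such an estimate holds was counted on some computed cases of the class; for further cases it may hold less often.

With the geometries unchanged, a better level, ωB97M-V/def2-TZVP, gives this step a reaction energy of -94.6 kcal/mol.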